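Which groups sit on the reacting atoms of `COC(=O)[CH:1]=[N+:3]=[N-:7].C[C:5](C1CC1)=[S:6]>>COC(=O)[C@@H:1]1[N:3]=[N:7][C@@:5](C)(C2CC2)[S:6]1`? The step drawn here, read from left to right, is a 1,3-dipolar cycloaddition of a diazo compound to a thiocarbonyl group.

What does each molecule bring? In the diazo compound, C1 carries one hydrogen and a methyl ester group and is double-bonded to N3. N3 bears a formal positive charge, and the terminal nitrogen N7 bears a formal negative charge. In the thiocarbonyl compound, C5 carries a methyl group and a cyclopropyl group and is double-bonded to S6.

Which bonds change between these atoms? Two new bonds form: C1-S6 joins the diazo carbon to the sulfur, and N7-C5 joins the terminal nitrogen to the thiocarbonyl carbon. C1-N3 drops to a single bond, and S6-C5 drops to a single bond.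

What stands in the product? The drawn product has a five-membered ring of C1, N3, N7, C5 and S6, in which S6 links the two carbons and no atom bears a formal charge. C1 and C5 are both stereocentres, each drawn with a defined configuration.

Every barrier is taken from the separated molecules; the structures are the gas-phase ones throughout, and a solvent model is laid on them in single-point calculations; all barriers rest on electronic energies from B3LYP-D3(BJ)/def2-SVP. For this step the calculation gives a barrier of 7.8 kcal/mol in the gas phase and of 8.9 kcal/mol in a conductor-like polarizable continuum model of toluene; that makes a shift of +1.1 kcal/mol. Among the steps counted for the class, 46 in all, a median shift of +0.9 kcal/mol is found, and a span of +0.4 kcal/mol to +1.4 kcal/mol for eight of ten; this step, itself counted, lies within that span. Where a further step of this class comes in, to get the barrier in the conductor-like model of toluene, add 0.9 kcal/mol to the one in the gas phase; the margin on that is 0.5 kcal/mol, the span's greatest distance from the median; the margin speaks of the shift alone and leaves open whether the continuum model is right; the margin of this class is larger than half of its median shift (0.5 kcal/mol against 0.9 kcal/mol): in eight of ten counted steps the barrier shifts the same way, by +0.4 kcal/mol at one end and +1.4 kcal/mol at the other. This step's barrier by the rule is 7.8 kcal/mol plus 0.9 kcal/mol, which is 8.7 kcal/mol; in the conductor-like model of toluene the calculation finds 8.9 kcal/mol, a distance of 0.2 kcal/mol, inside the margin; had nothing been added, 1.1 kcal/mol would lie between the two.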